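Two molecules react in `COC(=O)[N:4]=[N+:7]=[N-:3].CC(C)C[C:1]#[CH:8]>>COC(=O)[n:4]1[n:7][n:3][c:1](CC(C)C)[cH:8]1`. On the left, the azide chain runs N4, N7, N3. N4 carries the methoxycarbonyl group through its carbonyl carbon, so this group sits directly on a reacting atom. N3 stands at the open end of the chain and carries no group at all. N7 is the central nitrogen, bonded to N4 and N3 and to nothing else. In the alkyne, C1 and C8 are joined by a triple bond. C1 carries the isobutyl group through a methylene carbon, and C8 carries a single hydrogen and no other group.

As drawn, from left to right, this step is a 1,3-dipolar cycloaddition of an azide to an alkyne.

The product on the right holds a five-membered ring. Going round it, the atoms are N4, N7, N3, C1 and C8. Read against the left side, N4 has gained C8 as a neighbour and N3 has gained C1, so two bonds form: N4-C8 and N3-C1. The methoxycarbonyl group stays on N4, the isobutyl group on C1 and the hydrogen on C8. Nothing leaves: every atom of the two molecules is found again in the product. C8-C1, drawn triple on the left, is a ring bond on the right, and N7-N3 is a ring bond as well.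

Two conventions apply from here on. Unless something else is named, an energy here is an electronic energy at B3LYP-D3(BJ)/def2-SVP in the gas phase and a barrier is counted from the complex of the two partners. By bond order is meant the Wiberg bond order in the IAO basis, by charge the IAO charge.

Where does the transition state lie? The transition state is reached at 33% of the stretch of the path in which the bonds change.

How far apart do N4 and C8 stand at that point, how far apart N3 and C1, and what energy goes with it? Once 33% of the stretch of the path in which the bonds change lies behind, the electronic energy at B3LYP-D3(BJ)/def2-SVP in the gas phase has come to 22.4 kcal/mol above the complex of the two partners; N4-C8 measures 2.20 Å (bond order 0.26), N3-C1 measures 2.16 Å (0.30).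

How high is the barrier? In the calculation the step has a barrier that comes to 22.4 kcal/mol in electronic energy above the complex of the two partners at B3LYP-D3(BJ)/def2-SVP in the gas phase. Beside it stands a barrier that comes to 26.7 kcal/mol in electronic energy above the complex of the two partners at ωB97M-V/def2-TZVP//B3LYP-D3(BJ)/def2-SVP in the gas phase.

What share of their change in bond order have the two forming bonds made at the transition state? The two forming bonds have made 23% of their change in bond order at the transition state, on average: by that measure (under 40% early, over 60% late) it is early; where it lies on the way, in per cent of the stretch, is another measure.

Along the path the bonds change in one stage. What do N4-C8 and N3-C1 measure beyond the transition state, and where does the energy stand there? Once 76% of the stretch of the path in which the bonds change lies behind, the electronic energy at B3LYP-D3(BJ)/def2-SVP in the gas phase has come to 6.4 kcal/mol below the complex of the two partners; N4-C8 measures 1.78 Å (bond order 0.83), N3-C1 measures 1.61 Å (0.95). From the point at 76% of that stretch the energy has 52.1 kcal/mol yet to fall to the minimum at the product end of the path. The calculation gives the step a reaction energy of -58.5 kcal/mol in electronic energy between the minima at the two ends of the path at B3LYP-D3(BJ)/def2-SVP in the gas phase.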